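In `C[C@@H:4]([OH:5])[C@H:3](N)[CH:2]=O` the four reacting atoms form a short chain. The aldehyde carbon C2 is bonded to C3, which carries the amino group. C3 is bonded to C4, which carries a methyl group and the hydroxyl oxygen O5. The products are `C/[CH:4]=[CH:3]\N` and `O=[CH:2][OH:5]`. To reach them, C2-O5 forms, C3-C2 breaks and C4-O5 breaks, while C4-C3 rises to a double bond. The hydroxyl hydrogen stays on O5 and the aldehyde hydrogen stays on C2, so O5 moves from one carbon to the other as a complete hydroxyl group. At the transition state the reacting atoms C2, C3, C4 and O5 form a ring of four atoms.

From the structures alone, the forecaster reasoned that passage through so small a ring should make the barrier high compared with ordinary polar steps. It reasoned that the amino group on C3 and the methyl group on C4 would help only slightly. The forecaster pictured O5 attacking the aldehyde carbon as the opening motion, which would make C2 tetrahedral. The forecaster argued that C3-C2 should then stretch next, since electron density flowing toward the new carbon-oxygen bond would push the C3-C2 pair toward C3. In the forecaster's view C4-O5 would yield at the end, because O5 could not release C4 until it was firmly attached to C2. A single transition state was expected, but the path was expected to read as two stages, with that transition state roughly midway.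

Two conventions are needed for the computed path: bond orders are Wiberg bond orders in the IAO basis and charges are IAO charges, and barriers are counted from the minimum at the reactant end of the path; unless something else is named they are given in electronic energy, in the gas phase, at B3LYP-D3(BJ)/def2-SVP.

The place to look on the climb is O5, which still belongs to C4 while facing C2: at 26% of the stretch of the path in which the bonds change the electronic energy at B3LYP-D3(BJ)/def2-SVP in the gas phase is 28.8 kcal/mol above the minimum at the reactant end of the path, with C2-O5 at 1.89 Å (bond order 0.26), C3-C2 at 1.58 Å (0.90), C4-O5 at 1.59 Å (0.85). The next question is where the summit stands on this stretch, and the transition state lies at 61% of the stretch of the path in which the bonds change. On the position of that summit, the blind forecast that the transition state would be central holds: judged by how far the bond changes have come, the transition state is central. The summit corresponds to a barrier of 57.8 kcal/mol in electronic energy above the minimum at the reactant end of the path at B3LYP-D3(BJ)/def2-SVP in the gas phase; a single-point energy on the same geometry yields a barrier of 60.1 kcal/mol in electronic energy above the minimum at the reactant end of the path at ωB97M-V/def2-TZVP//B3LYP-D3(BJ)/def2-SVP in the gas phase. Regarding the height, the blind forecast of 54.0 kcal/mol for the barrier in electronic energy above the minimum at the reactant end of the path at B3LYP-D3(BJ)/def2-SVP in the gas phase was 3.8 kcal/mol too low.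

Beyond the summit the carbon-carbon bond to the aldehyde carbon and the two bonds of O5 deserve attention again: at 75% of the stretch of the path in which the bonds change the electronic energy at B3LYP-D3(BJ)/def2-SVP in the gas phase is 51.3 kcal/mol above the minimum at the reactant end of the path, with C2-O5 at 1.49 Å (bond order 0.82), C3-C2 at 1.95 Å (0.34), C4-O5 at 2.10 Å (0.12).

How are the bond changes distributed over the path? For the two bonds at oxygen, along the path C2-O5 and C4-O5 change together. At the saddle point itself, C4-O5 is further along than C3-C2 at the transition state. The sequence of the two breaking bonds is a separate matter. The blind forecast that C3-C2 would change before C4-O5 along the path has the numbers leaning against it: they put C4-O5 ahead, though not by enough on every measure for a firm call. As to the overall form of the path, the forecast that the path would run in two stages does not hold: the path runs in one stage.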